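`[BH3-:9][NH3+:6].CCC(C)(C)[CH:1]=[O:7]>>[BH2:9][NH2:6].CCC(C)(C)[CH2:1][OH:7]`

`[BH3-:9][NH3+:6].CC(C)(c1ccco1)[CH:1]=[O:7]>>[BH2:9][NH2:6].CC(C)(c1ccco1)[CH2:1][OH:7]`

One class holds both reactions shown: taken from left to right as drawn, either one is a transfer of two hydrogens from an amine borane to a carbonyl group.

The ethyl member and the 2-furyl member have the same amine borane on the left-hand side, with H9 on B9 and H6 on N6, a formal negative charge on B9 and a formal positive charge on N6. Beside it stands an aldehyde in each case, whose carbonyl group is C1 doubly bonded to O7, and C1 is attached to a carbon that carries two methyl groups. On the right-hand side of each reaction stand two neutral molecules: what remains of the amine borane, with two hydrogens on B9 and two on N6, and a primary alcohol. Two bonds are new on that side, H9-C1 and H6-O7. Two bonds are gone, B9-H9 and H6-N6. C1-O7 drops to a single bond. The one changed group is the third substituent on the carbon next to C1: an ethyl group in the ethyl member, and in the 2-furyl member a five-membered ring of four carbons and one oxygen, joined through the ring carbon beside that oxygen. On both sides one carbon lies between this group and C1, in the molecule that holds C1, apart from B9 and N6.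

The level B3LYP-D3(BJ)/def2-SVP and the gas phase are common to the four reaction energies; one definition serves both members: right-hand side less left-hand side, taken between the separate, relaxed molecules of the two sides; structures are not part of the comparison: reactants and products are those of B3LYP-D3(BJ)/def2-SVP, and so are the harmonic frequencies; reaction energies are ranked with their signs, the more negative being the lower, and not ranked at 1.0 kcal/mol or less apart; in the zero-point-corrected energy each molecule's electronic energy is raised by the zero-point energy of its harmonic vibrations.

Taken in electronic energy, the reaction energy is -20.9 kcal/mol in the ethyl member's case and -23.9 kcal/mol in the 2-furyl member's: a difference of 3.0 kcal/mol, and the 2-furyl member lies lower.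

For the reaction energy in the zero-point-corrected energy the calculation returns -19.4 kcal/mol for the ethyl member and -22.0 kcal/mol for the 2-furyl member; the two differ by 2.6 kcal/mol, with the 2-furyl member the lower.

The difference, the 2-furyl member's reaction energy less the ethyl member's, is itself a reaction energy: that of a formal exchange, the 2-furyl member's reaction run forwards and the ethyl member's run backwards.

On going from electronic energy to the zero-point-corrected energy the reaction energy of the ethyl member shifts by +1.5 kcal/mol, the one of the 2-furyl member by +1.9 kcal/mol; that takes the difference from -3.0 kcal/mol to -2.6 kcal/mol: a change of 0.4 kcal/mol.

In this class, where 271 pairs of 249 reactions are counted, by size, reaction energies shift by 1.5 kcal/mol in the median and differences change by 0.2 kcal/mol; eight in ten differences change by no more than 0.4 kcal/mol; a lower member can be named in electronic energy in 198 pairs: in the zero-point-corrected energy the same member is lower in 186, the other in none, and the call is too close in 12; this pair was itself counted.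

If the pair is a new one of this class, carry the difference in electronic energy over unchanged; eight times out of ten the difference in the zero-point-corrected energy lies within 0.4 kcal/mol of that; the lower member stays the lower in 186 of 198 pairs that can be ranked; single reaction energies are shifted at least twice as much, 1.5 kcal/mol against 0.2 kcal/mol in the median; agreement between the two settings is counted; the accuracy of the harmonic treatment is a separate matter.

Carried over unchanged, this pair's difference would be off by 0.4 kcal/mol, within the 0.4 kcal/mol allowed; in electronic energy as in the zero-point-corrected energy, the lower reaction energy belongs to the 2-furyl member.

How often such an estimate holds was counted on some computed cases of the class; for further cases it may hold less often.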